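A methyl group sits on each of the two reacting carbons in `C[C:2]#[N+:7][S-:1].C[CH:6]=[O:5]>>C[C:2]1=[N:7][S:1][C@H:6](C)[O:5]1`: on C2 of the nitrile sulfide and on C6 of acetaldehyde. The step drawn here, read from left to right, is a 1,3-dipolar cycloaddition of a nitrile sulfide to a carbonyl group. In the nitrile sulfide, C2 is triple-bonded to N7, which carries a formal positive charge and is bonded to S1, the terminal atom with a formal negative charge. In acetaldehyde, C6 also bears a hydrogen and is double-bonded to O5. Neither S1 nor O5 carries a substituent. The product side is one neutral molecule, a five-membered ring. Two bonds are new there: C2-O5 forms between the nitrile carbon and the carbonyl oxygen, and S1-C6 forms between the sulfur end and the carbonyl carbon. No bond is lost outright: C2-N7 drops to a double bond, and O5-C6 drops to a single bond. The formal charges on N7 and S1 are gone from the drawing. C6 is a stereocentre in the product, drawn as a single configuration. The geometries, the harmonic frequencies and the energies all come from one level, B3LYP-D3(BJ)/def2-SVP in the gas phase; the two reaction energies told here are taken between the separate, relaxed molecules of the two sides, as the product side's energy less the reactant side's; the class is one in which two molecules become one; free energies are for ideal gases at 298.15 K, each species at 1 atm. The electronic reaction energy of this step, -33.8 kcal/mol, becomes -17.3 kcal/mol in free energy: the correction amounts to +16.5 kcal/mol. +13.6 kcal/mol is the entropy term by itself: two freely moving molecules have become one, which trades translation and rotation for vibration; the rest of the correction, +2.9 kcal/mol, is zero-point energy and thermal enthalpy. Whatever the class, over 22,021 computed steps in which two molecules become one, the largest with 28 non-hydrogen atoms, the correction has a median of +18.1 kcal/mol, and four in five lie between +16.1 kcal/mol and +19.7 kcal/mol; so a step of no known class is estimated by its electronic reaction energy plus 18.1 kcal/mol, with 2.0 kcal/mol as the margin. That margin comes from the classes counted, most of them cycloadditions, and does not hold for every class: many steps that join two molecules add only about 15 kcal/mol. Within the class, over 63 counted steps, the correction has its median at +17.1 kcal/mol; +15.7 kcal/mol to +18.1 kcal/mol holds four of five; the step told here stands inside that range. The reaction energy in free energy of a further step of this class is estimated by its electronic reaction energy plus 17.1 kcal/mol, the margin being 1.4 kcal/mol, that range's farthest reach from its median; such a margin covers the correction alone and says nothing of how accurate either reaction energy is. This step by the coarser rule: -15.7 kcal/mol, against -17.3 kcal/mol from the calculation, a gap of 1.6 kcal/mol, inside that rule's margin of 2.0 kcal/mol. The class's rule yields -33.8 kcal/mol plus 17.1 kcal/mol, that is -16.7 kcal/mol, and leaves 0.6 kcal/mol to the computed -17.3 kcal/mol: inside the class's margin of 1.4 kcal/mol; here the class's rule comes nearer. On the same geometries the more reliable ωB97M-V/def2-TZVP gives this step an electronic reaction energy of -40.9 kcal/mol.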